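A forecaster working blind had the drawn structures, the bonds that change, the level, the medium and the question, and no number of the calculation. The reaction as drawn is `FC(F)[CH2:5][OH:3].C/[CH:1]=[N:9]/c1ccc(Cl)cc1>>FC(F)[CH:5]=[O:3].C[CH2:1][NH:9]c1ccc(Cl)cc1`. The step drawn here, read from left to right, is an uncatalysed transfer of two hydrogens from an alcohol to an imine. Partner A is `[OH:3][CH2:5]C(F)F`, which bears C5, O3, H5 and H3, and partner B is `C/[CH:1]=[N:9]/c1ccc(Cl)cc1`, which bears C1 and N9. Four bonds change in the drawing: H5-C1 and H3-N9 form, while H5-C5 and O3-H3 break. C5-O3 rises to a double bond and C1-N9 drops to a single bond. A difluoromethyl group stands on C5, a methyl group on C1 and a para-chlorophenyl group on N9. Partner A ends as the aldehyde `O=CC(F)F` and partner B as the amine `CCNc1ccc(Cl)cc1`.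

The forecaster pictured one kinetic event with no intermediate, in which H5 would travel to C1 as a hydride-like hydrogen and H3 would travel to N9. The forecaster reasoned that the difluoromethyl group would make H5 a poorer hydride donor and would disfavour positive character on C5. That effect should push the barrier up. It reasoned as well that the same group would make H3 more acidic and would ease the passage of H3 to N9. On the imine side the forecaster thought that the para-chlorophenyl group would leave C1 reasonably electrophilic. The forecaster assumed that charge separation would find no help from catalyst or solvent and that the poor donor would keep the barrier up. From these opposing effects the forecaster inferred a figure for the barrier above the complex of the two partners. For the shape of the path, the forecaster argued that the fluorines would destabilise the aldehyde and that the amine would be stabilised. It concluded that the step should be close to thermoneutral and that the transition state should stand near the middle of the path. The forecaster inferred a central transition state, and it guessed a length for H5-C1 and a length for H5-C5 with H5 slightly nearer to C5.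

The calculation takes up these questions in turn, beginning with the height of the barrier. Energies are given in free energy (harmonic, 1 M) at ωB97M-V/def2-TZVP//B3LYP-D3(BJ)/def2-SVP in the gas phase and a barrier is counted from the complex of the two partners, unless something else is named. One reference figure is a 16.9 kcal/mol barrier at B3LYP-D3(BJ)/def2-SVP in the gas phase, in electronic energy, above the separated molecules. The barrier in question comes to a 37.1 kcal/mol barrier at ωB97M-V/def2-TZVP//B3LYP-D3(BJ)/def2-SVP in the gas phase, in free energy (harmonic, 1 M), above the complex of the two partners. The blind forecast of 37.0 kcal/mol for the barrier in free energy (harmonic, 1 M) above the complex of the two partners at ωB97M-V/def2-TZVP//B3LYP-D3(BJ)/def2-SVP in the gas phase was 0.1 kcal/mol too low, which counts as a hit.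

Reshaping each partner for the transition state costs energy, and the electronic distortion energy of partner A at B3LYP-D3(BJ)/def2-SVP in the gas phase, 77.5 kcal/mol, is larger than that of partner B, 9.0 kcal/mol. Set beside that cost stands an electronic interaction energy of -69.7 kcal/mol between the two distorted partners at the transition state at B3LYP-D3(BJ)/def2-SVP in the gas phase. Of the two frontier pairings of the partners, the gap from the HOMO of partner A to the LUMO of partner B at B3LYP-D3(BJ)/def2-SVP, 6.7 eV, is smaller than the gap from the HOMO of partner B to the LUMO of partner A at B3LYP-D3(BJ)/def2-SVP, 7.6 eV.

The saddle point itself carries a single imaginary frequency of 773i cm-1, and the path has a single stage. H5-C1 makes up 36% of the stretching of the four forming and breaking bonds in the imaginary mode, and O3-H3 makes up 33% of the stretching of the four forming and breaking bonds in the imaginary mode.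

The lengths of the bonds to H5 answer the next question. H5 begins on C5 with an H5-C5 distance of 1.11 Å at the reactant end of the path. The saddle point has an H5-C5 distance of 1.27 Å at the transition state. The forecast of 1.36 Å for H5-C5 was 0.09 Å too long, which counts as a hit. The receiving carbon C1 stands with an H5-C1 distance of 1.53 Å. The forecast of 1.40 Å for H5-C1 was 0.13 Å too short. The path closes on this carbon with an H5-C1 distance of 1.11 Å at the product end of the path. The other hydrogen begins on O3 with an O3-H3 distance of 0.99 Å at the reactant end of the path. The saddle point has an O3-H3 distance of 1.48 Å at the transition state and an H3-N9 distance of 1.10 Å.

By bond order is meant the Wiberg bond order in the IAO basis, by charge the IAO charge, at B3LYP-D3(BJ)/def2-SVP. The bonds to H5 come next on this scale: H5-C1 has covered 34% of the way to its product bond order at the transition state, and H5-C5 has covered 37% of the way to its product bond order. For the bonds to H3, H3-N9 has covered 71% of the way to its product bond order, and O3-H3 has covered 72% of the way to its product bond order. Of the two bonds that break, O3-H3 is further along than H5-C5 at the transition state. On the forming side, along the path H5-C1 lags behind H3-N9. The heavy-atom skeleton has C5-O3 with a bond order of 1.32 at the transition state and C1-N9 with a bond order of 1.37. On average the four forming and breaking bonds stand at 54% of their change in bond order. The blind forecast that the transition state would be central holds: this is a central transition state.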